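`CC(C)O[C:8]([O:7][CH2:1][C:4]#[CH:2])=[CH2:9]`

Notes to self, reading the drawing. C8 carries the isopropoxy group and O7, and it is double-bonded to the methylene end C9. O7 is also bonded to the methylene carbon C1, which sits on the alkyne carbon C4, and C2 is the terminal alkyne carbon. The step as drawn: `CC(C)O[C:8]([O:7][CH2:1][C:4]#[CH:2])=[CH2:9]>>CC(C)O[C:8](=[O:7])[CH2:9][CH:2]=[C:4]=[CH2:1]`. As drawn, from left to right, this step is a propargyl Claisen-type [3,3]-sigmatropic rearrangement to an allene. C9-C2 forms and O7-C1 breaks in the same step, with the reacting atoms in a ring of six atoms at the transition state. C8-O7 rises to a double bond, C9-C8 drops to a single bond, C4-C2 drops from a triple to a double bond and C1-C4 rises to a double bond, so the product is an isopropyl ester carrying an allene.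

One would expect the isopropoxy group on C8 to feed electron density into C9 and make it a better partner for C2. The forecaster reasoned that this donor should also stabilise positive character developing at C8. It reasoned that such a donor should ease the barrier compared with a plain vinyl ether. The forecaster thought the alkyne would work against this, since bending the linear C4-C2 unit and building a cumulated double bond should cost energy that an allyl unit would not pay. The forecaster judged that these two effects would balance in the barrier. For the reaction energy, the forecaster reasoned that trading a weak acetal carbon-oxygen bond and a carbon-carbon double bond for a strong carbonyl and a new carbon-carbon single bond should pay well. It thought the allene would take back part of that gain. The forecaster concluded that the step should still be clearly downhill.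

The level is ωB97M-V/def2-TZVP//B3LYP-D3(BJ)/def2-SVP in the gas phase and the energies are given in electronic energy, unless something else is named; a barrier is counted from the reactant at its lowest located minimum. The calculation gives a 25.0 kcal/mol barrier in electronic energy above the reactant at its lowest located minimum at ωB97M-V/def2-TZVP//B3LYP-D3(BJ)/def2-SVP in the gas phase. The blind forecast of 28.0 kcal/mol for the barrier in electronic energy above the reactant at its lowest located minimum at ωB97M-V/def2-TZVP//B3LYP-D3(BJ)/def2-SVP in the gas phase was 3.0 kcal/mol too high.

Now the kinds of energy, starting from that bare electronic number. Zero-point energy brings a 23.8 kcal/mol barrier in electronic energy with zero-point energy above the reactant at its lowest located minimum at ωB97M-V/def2-TZVP//B3LYP-D3(BJ)/def2-SVP in the gas phase. Next comes a 23.4 kcal/mol barrier in enthalpy above the reactant at its lowest located minimum at ωB97M-V/def2-TZVP//B3LYP-D3(BJ)/def2-SVP in the gas phase. The free energy then has a 24.8 kcal/mol barrier in free energy (harmonic, 1 atm) above the reactant at its lowest located minimum at ωB97M-V/def2-TZVP//B3LYP-D3(BJ)/def2-SVP in the gas phase. The low modes after Grimme leave a 24.5 kcal/mol barrier in free energy (low modes after Grimme, 1 atm) above the reactant at its lowest located minimum at ωB97M-V/def2-TZVP//B3LYP-D3(BJ)/def2-SVP in the gas phase.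

For a dissolved species, the standard state of a free energy is a reference concentration of a mole per litre, and for a gas it is a reference pressure. The harmonic treatment on that footing has a 24.8 kcal/mol barrier in free energy (harmonic, 1 M) above the reactant at its lowest located minimum at ωB97M-V/def2-TZVP//B3LYP-D3(BJ)/def2-SVP in the gas phase. The Grimme treatment on that footing has a 24.5 kcal/mol barrier in free energy (low modes after Grimme, 1 M) above the reactant at its lowest located minimum at ωB97M-V/def2-TZVP//B3LYP-D3(BJ)/def2-SVP in the gas phase.

Now where the step leads. The geometry level has a reaction energy in electronic energy between the minima at the two ends of the path at B3LYP-D3(BJ)/def2-SVP in the gas phase that comes to -44.3 kcal/mol. The path also has a reaction energy in electronic energy between the minima at the two ends of the path at ωB97M-V/def2-TZVP//B3LYP-D3(BJ)/def2-SVP in the gas phase that comes to -42.4 kcal/mol. The two sides show a reaction energy in electronic energy between the separate, relaxed molecules of the two sides at ωB97M-V/def2-TZVP//B3LYP-D3(BJ)/def2-SVP in the gas phase that comes to -41.4 kcal/mol. The blind forecast of -20.0 kcal/mol for the reaction energy in electronic energy between the separate, relaxed molecules of the two sides at ωB97M-V/def2-TZVP//B3LYP-D3(BJ)/def2-SVP in the gas phase was 21.4 kcal/mol too high.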